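Read the drawing first: `CCC[C:7]1=[CH:4][C@@H:9]([B:1](C)C)[CH:5]=[CH:3]1>>CCC[C:7]1=[CH:3][C@H:5]([B:1](C)C)[CH:9]=[CH:4]1`. The ring has five carbons, with a propyl group on one of them. On the left, B1 carries two methyl groups and stands on C9, a ring carbon that also holds one hydrogen. C9 has C4 and C5 as ring neighbours. C4 is doubly bonded to C7, which bears the propyl group, and C5 is doubly bonded to C3. On the right, B1 stands on C5. B1-C5 forms and B1-C9 breaks. C9-C4 and C3-C7 rise to double bonds, and C5-C3 and C7-C4 drop to single bonds.

As drawn, from left to right, this step is a [1,5]-sigmatropic shift of a boryl group around a cyclopentadiene ring. The two sides of this step are mirror images of one molecule, which a drawing without stereo marks does not show: the step is degenerate.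

How high is the saddle point of this step? And how many different numbers can that one saddle point carry, depending on what gets counted?

For all the energies below, the level is ωB97M-V/def2-TZVP//B3LYP-D3(BJ)/def2-SVP in the gas phase and the energies are given in electronic energy, unless something else is named; a barrier is counted from the reactant at its lowest located minimum. The calculation places the saddle point at a 4.9 kcal/mol barrier in electronic energy above the reactant at its lowest located minimum at ωB97M-V/def2-TZVP//B3LYP-D3(BJ)/def2-SVP in the gas phase.

Now walk through the kinds of energy, one at a time, on this same saddle point. Counting zero-point energy gives a 4.7 kcal/mol barrier in electronic energy with zero-point energy above the reactant at its lowest located minimum at ωB97M-V/def2-TZVP//B3LYP-D3(BJ)/def2-SVP in the gas phase. Enthalpy is the next kind. The enthalpy of activation is the enthalpy of the saddle point minus that of the reactant: electronic energy with zero-point energy, thermal energy and the pressure-volume term, taken as a difference. Here the step has a 4.2 kcal/mol barrier in enthalpy above the reactant at its lowest located minimum at ωB97M-V/def2-TZVP//B3LYP-D3(BJ)/def2-SVP in the gas phase. Moving on to free energy, the calculation has a 5.3 kcal/mol barrier in free energy (harmonic, 1 atm) above the reactant at its lowest located minimum at ωB97M-V/def2-TZVP//B3LYP-D3(BJ)/def2-SVP in the gas phase. Swapping the treatment of the low modes brings a 5.1 kcal/mol barrier in free energy (low modes after Grimme, 1 atm) above the reactant at its lowest located minimum at ωB97M-V/def2-TZVP//B3LYP-D3(BJ)/def2-SVP in the gas phase. Then the standard state: the harmonic treatment comes to a 5.3 kcal/mol barrier in free energy (harmonic, 1 M) above the reactant at its lowest located minimum at ωB97M-V/def2-TZVP//B3LYP-D3(BJ)/def2-SVP in the gas phase, and the treatment of the low modes comes to a 5.1 kcal/mol barrier in free energy (low modes after Grimme, 1 M) above the reactant at its lowest located minimum at ωB97M-V/def2-TZVP//B3LYP-D3(BJ)/def2-SVP in the gas phase.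

Next, keep the geometries and change the level of theory. In the calculation, the barrier in electronic energy above the reactant at its lowest located minimum in the gas phase, always with the saddle point and the minima on both sides as optimised at B3LYP-D3(BJ)/def2-SVP, comes to 5.1 kcal/mol at B3LYP-D3(BJ)/def2-SVP, 3.1 kcal/mol at M06-2X/6-31G(d), 3.2 kcal/mol at PBE0-D3(BJ)/def2-TZVP, 5.3 kcal/mol at ωB97X-D/def2-TZVP and 4.9 kcal/mol at ωB97M-V/def2-TZVP. Each of the others can also be set against the level of the geometry. Set against B3LYP-D3(BJ)/def2-SVP, M06-2X/6-31G(d)//B3LYP-D3(BJ)/def2-SVP lowers the barrier, counted from the reactant at its lowest located minimum, by 2.0 kcal/mol, both in electronic energy in the gas phase. Next, set against B3LYP-D3(BJ)/def2-SVP, PBE0-D3(BJ)/def2-TZVP//B3LYP-D3(BJ)/def2-SVP lowers the barrier, counted from the reactant at its lowest located minimum, by 1.9 kcal/mol, both in electronic energy in the gas phase. Then, set against B3LYP-D3(BJ)/def2-SVP, ωB97X-D/def2-TZVP//B3LYP-D3(BJ)/def2-SVP moves the barrier, counted from the reactant at its lowest located minimum, by 0.2 kcal/mol, which counts as about the same, both in electronic energy in the gas phase.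

Solvent comes last, through two continuum models for each of two media. Going from the gas phase to a conductor-like polarizable continuum model of acetonitrile at B3LYP-D3(BJ)/def2-SVP, in electronic energy, moves the barrier, counted from the reactant at its lowest located minimum, by 0.0 kcal/mol, which counts as about the same. Going from the gas phase to the SMD (solvation model based on density) continuum model of acetonitrile at B3LYP-D3(BJ)/def2-SVP, in electronic energy, moves the barrier, counted from the reactant at its lowest located minimum, by 0.1 kcal/mol, which counts as about the same. Going from the gas phase to a conductor-like polarizable continuum model of toluene at B3LYP-D3(BJ)/def2-SVP, in electronic energy, moves the barrier, counted from the reactant at its lowest located minimum, by 0.0 kcal/mol, which counts as about the same. Going from the gas phase to the SMD (solvation model based on density) continuum model of toluene at B3LYP-D3(BJ)/def2-SVP, in electronic energy, moves the barrier, counted from the reactant at its lowest located minimum, by 0.0 kcal/mol, which counts as about the same.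

Where does the step lead? The step has a reaction energy in electronic energy between the minima at the two ends of the path at B3LYP-D3(BJ)/def2-SVP in the gas phase that comes to -0.6 kcal/mol. The step shows a reaction energy in electronic energy between the minima at the two ends of the path at ωB97M-V/def2-TZVP//B3LYP-D3(BJ)/def2-SVP in the gas phase that comes to -0.8 kcal/mol.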